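`C[N+:8](=[CH2:1])[CH2-:6].COC(=O)O[CH:5]=[CH2:4]>>COC(=O)O[C@@H:5]1[CH2:6][N:8](C)[CH2:1][CH2:4]1`

`C[N+:8](=[CH2:1])[CH2-:6].CC(=O)N[CH:5]=[CH2:4]>>CC(=O)N[C@H:5]1[CH2:6][N:8](C)[CH2:1][CH2:4]1`

The pair shown is made of two reactions of a single class: from left to right as drawn, a 1,3-dipolar cycloaddition of an azomethine ylide to an alkene each time.

The single change between the two structures is the group on C5: the methoxycarbonyloxy member carries a methoxycarbonyloxy group there, joined through oxygen, and the acetamido member carries an acetamido group, joined through nitrogen. On the left-hand side of each reaction stand two molecules. One is common to both members: an azomethine ylide in which N8 bears a methyl group and a formal positive charge, C1 is a methylene end double-bonded to N8, and C6 is a methylene end with a formal negative charge. The other is an alkene with its double bond between C4, a methylene end, and C5. On the right-hand side stands one molecule, a saturated five-membered ring of C1, C4, C5, C6 and N8 with no formal charges. This ring has two bonds that the left-hand side lacks, C1-C4 and C6-C5. C1-N8 drops to a single bond, and C4-C5 drops to a single bond, so no pair of bonded atoms comes apart. On both sides the changed group stands on C5 itself, an atom whose bonds change: an alkene carbon on the left, and on the right a ring carbon joined to C4 and C6.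

A difference of 1.0 kcal/mol or less is too close to call; above that, the lower reaction energy is the more negative or less positive one; the four numbers rest on the structures optimised in the gas phase; neither the kind of energy nor the level changes: each number is an electronic reaction energy at B3LYP-D3(BJ)/def2-SVP; both reaction energies are defined alike: the difference between the separate, relaxed molecules of the two sides, with the left-hand side subtracted.

The methoxycarbonyloxy member's reaction energy in the gas phase amounts to -70.7 kcal/mol, the acetamido member's to -67.0 kcal/mol, so that the methoxycarbonyloxy member lies 3.7 kcal/mol lower.

The methoxycarbonyloxy member has a reaction energy of -69.6 kcal/mol in a conductor-like polarizable continuum model of toluene, the acetamido member one of -65.1 kcal/mol: the methoxycarbonyloxy member is lower in reaction energy by 4.5 kcal/mol.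

The difference, the acetamido member's reaction energy less the methoxycarbonyloxy member's, is what a formal exchange would cost or give: the acetamido member's reaction forwards together with the methoxycarbonyloxy member's backwards.

As the medium changes, the methoxycarbonyloxy member's reaction energy shifts by +1.1 kcal/mol, the acetamido member's by +1.9 kcal/mol; the difference was +3.7 kcal/mol and becomes +4.5 kcal/mol: a change of 0.8 kcal/mol.

The count for this class covers 381 pairs built from 354 reactions: a reaction energy shifts by 2.3 kcal/mol in the median, a difference by 0.3 kcal/mol (sizes only); eight in ten differences change by 0.5 kcal/mol at most; of 298 pairs with a lower member in the gas phase, that member is still the lower in the conductor-like model of toluene in 288, the other one in none, and the call is too close in 10; this pair is part of that count.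

For a pair of the class that was not counted, carry the difference in the gas phase over unchanged; eight times out of ten the difference in the conductor-like model of toluene lies within 0.5 kcal/mol of that; of the 298 ranked pairs the ranking survives in 288; single reaction energies are shifted at least twice as much, 2.3 kcal/mol against 0.3 kcal/mol in the median; the 0.5 kcal/mol reflects how the differences scatter, not how accurate the continuum model is.

In this pair the difference changes by 0.8 kcal/mol, outside the rule's 0.5 kcal/mol; the ranking is the same both times: the methoxycarbonyloxy member lies lower in the gas phase and in the conductor-like model of toluene.

How often such an estimate holds was counted on some computed cases of the class; for further cases it may hold less often.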